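I look at the drawing before anything else. The reactant is `CCN(C)C[CH2:1][CH2:3][OH:8]`, a chain with a tertiary amine near one side and a hydroxyl group at the other. C3 is the carbon that bears the hydroxyl oxygen O8. C3 also carries H3 and is bonded to the methylene carbon C1. One further methylene group separates C1 from the nitrogen, which holds a methyl and an ethyl group as well.

Now the products. I see `[H]/[C-:3]=[O+:8]\[H]` and `CCN(C)C[CH3:1]`. The small fragment keeps C3, O8 and one hydrogen on each of them. The amine fragment keeps C1, which has turned into a methyl group. So I list the changes. C3-C1 breaks. C3-H3 breaks. C1-H3 forms. The three reacting atoms C1, C3 and H3 make a ring of three at the saddle point. I commit to that bookkeeping and move on.

What would one say from the structures alone? The forecaster reasoned that two strong sigma bonds are given up and only one is won back. It reasoned that the oxygen lone pair would compensate the divalent carbon only in part. The barrier should therefore be set by the cost of making that carbene. The forecaster pictured the opposite direction as a carbene inserting into a carbon-hydrogen bond, and it thought the new carbon-carbon contact would be long there while the hydrogen sat between its two carbons. The forecaster concluded that the carbon-carbon cleavage would be ahead of the hydrogen transfer, and it expected the C1-H3 distance to stand above its final value.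

Now the geometry. How long are the three sides of the ring? The calculation gives C1-H3 at 1.38 Å and C3-H3 at 1.24 Å and C3-C1 at 2.28 Å at the transition state. On the distance between H3 and its new carbon: the forecast of 1.30 Å for C1-H3 is 0.08 Å shorter than the calculated value and counts as a hit. On the carbon-carbon separation: the forecast of 2.15 Å for C3-C1 is 0.13 Å shorter than the calculated value and counts as a hit.

Lengths alone do not tell me how much of each bond is there. I need bond orders, and a convention for them: charges are IAO charges and bond orders are Wiberg bond orders in the IAO basis, at B3LYP-D3(BJ)/def2-SVP on the data set's geometries. For the ring the calculation gives a C1-H3 bond order of 0.36 at the transition state, a C3-H3 bond order of 0.58 and a C3-C1 bond order of 0.52. Expressed as shares of each bond's change: C3-C1 has made 48% of its change in bond order, and C1-H3 has made 37% of its change in bond order. On these two bonds: the blind forecast that C3-C1 would be further along than C1-H3 at the transition state has the numbers leaning in its favour: they put C3-C1 ahead, though not by enough on every measure for a firm call. What about the oxygen? For its bond to carbon the calculation gives a C3-O8 bond order of 1.24 at the transition state. Where does the saddle point stand between the two sides? On average the three forming and breaking bonds stand at 41% of their change in bond order, and this is a central transition state.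

Only now do I ask about energy. The convention is this: the level is B3LYP-D3/TZVP in the gas phase and the energies are given in electronic energy, unless something else is named; a barrier is counted from the reactant as the data set optimised it on its own. The energies are the RGD1 data set's own, at B3LYP-D3/TZVP; the set assigned the saddle point to this reaction with a trained classifier and reports no path followed from it at a DFT level; bond orders and charges are ours, at B3LYP-D3(BJ)/def2-SVP on the data set's geometries. How high is the climb? The calculation gives an 80.6 kcal/mol barrier in electronic energy at B3LYP-D3/TZVP in the gas phase (above the reactant as the data set optimised it on its own). On that height: the blind forecast of 78.0 kcal/mol for the barrier in electronic energy at B3LYP-D3/TZVP in the gas phase (above the reactant as the data set optimised it on its own) lies 2.6 kcal/mol under the calculated value. How do the two sides compare? The calculation gives a reaction energy in electronic energy at B3LYP-D3/TZVP in the gas phase (between the molecules of the two sides, each as the data set optimised it on its own) that comes to 69.3 kcal/mol. And the way back, from the carbene and the amine? For that the calculation gives a reverse barrier in electronic energy at B3LYP-D3/TZVP in the gas phase (above the separate products, each as the data set optimised it on its own) that comes to 11.4 kcal/mol.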